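`C[N+:4](C)(/C=[C-:8]/N)[CH3:5]`

Look at what has to change here: C5-N4 breaks and C5-C8 forms. That is all the bookkeeping there is. You start from `C[N+:4](C)(/C=[C-:8]/N)[CH3:5]`. N4 carries four carbon substituents and a positive formal charge. One of those substituents is the methyl carbon C5, and another is the alkene carbon that stands next to C8. C8 carries the negative formal charge and an amino group. In `C[N:4](C)/C=[C:8](/N)[CH3:5]` the methyl carbon C5 sits on C8, N4 keeps two methyl groups, and both formal charges are gone.

What does the saddle point look like? C5 is passed from N4 to C8, and those two atoms are joined through the one alkene carbon between them. At the saddle point the reacting atoms therefore form a ring of four atoms.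

Where do the geometries come from? The saddle point and the minima on both sides were optimised at B3LYP-D3(BJ)/def2-SVP in the gas phase. Each of the other levels is a single point on those structures.

Now ask the questions you want answered. How high is the climb for this methyl shift? How much does that number move when the level changes? How far apart are the energies of the two ends of the path?

One convention before any energy: unless something else is named, an energy here is an electronic energy at B3LYP-D3(BJ)/def2-SVP in the gas phase, and a barrier is counted from the minimum at the reactant end of the path.

Take the barriers, one level after another: with the saddle point and the minima on both sides kept as optimised at B3LYP-D3(BJ)/def2-SVP, the barrier in electronic energy above the minimum at the reactant end of the path in the gas phase comes to 34.4 kcal/mol at B3LYP-D3(BJ)/def2-SVP, 34.2 kcal/mol at B3LYP/def2-SVP, 42.5 kcal/mol at M06-2X/def2-TZVP and 41.6 kcal/mol at ωB97M-V/def2-TZVP.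

What about the two ends of the path? At the geometry's own level the calculation gives a reaction energy of -66.0 kcal/mol in electronic energy between the minima at the two ends of the path at B3LYP-D3(BJ)/def2-SVP in the gas phase. With the dispersion term left out you get a reaction energy of -67.5 kcal/mol in electronic energy between the minima at the two ends of the path at B3LYP/def2-SVP//B3LYP-D3(BJ)/def2-SVP in the gas phase. The next level gives a reaction energy of -61.3 kcal/mol in electronic energy between the minima at the two ends of the path at M06-2X/def2-TZVP//B3LYP-D3(BJ)/def2-SVP in the gas phase. The last one gives a reaction energy of -61.9 kcal/mol in electronic energy between the minima at the two ends of the path at ωB97M-V/def2-TZVP//B3LYP-D3(BJ)/def2-SVP in the gas phase.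

Now you can set each barrier against the one from the geometry's own level, in the same order. For the dispersion term the calculation says that at B3LYP-D3(BJ)/def2-SVP, in electronic energy, the D3(BJ) dispersion term moves the barrier, counted from the minimum at the reactant end of the path, by 0.2 kcal/mol, which counts as about the same. For the next level in line, in electronic energy in the gas phase, the change from B3LYP-D3(BJ)/def2-SVP to M06-2X/def2-TZVP//B3LYP-D3(BJ)/def2-SVP raises the barrier, counted from the minimum at the reactant end of the path, by 8.2 kcal/mol. And for the last level, in electronic energy in the gas phase, the change from B3LYP-D3(BJ)/def2-SVP to ωB97M-V/def2-TZVP//B3LYP-D3(BJ)/def2-SVP raises the barrier, counted from the minimum at the reactant end of the path, by 7.2 kcal/mol.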